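`C[C@]1(c2ccc(F)cc2)C[C@@H:8]2[C:9](=O)[O:3][C@H:4]1[CH:2]=[CH:5]2`

Which of the bonds C8-C9, C4-O3, C8-C5, C2-C4, O3-C9 and C5-C2 have to be made and which broken in `C[C@]1(c2ccc(F)cc2)C[C@@H:8]2[C:9](=O)[O:3][C@H:4]1[CH:2]=[CH:5]2>>O=[C:9]=[O:3].C[C@]1(c2ccc(F)cc2)C[CH:8]=[CH:5][CH:2]=[CH:4]1`?

As drawn, from left to right, this step is a retro-Diels-Alder loss of carbon dioxide from the bicyclic adduct of a 2-pyrone and an alkene.

The reactant is a neutral bridged lactone. Its two bridgehead carbons are C8 and C4, and three bridges of two atoms each join them. The lactone bridge runs from C8 through the carbonyl carbon C9 and the ring oxygen O3 to C4. The alkene bridge runs from C8 through C5 and C2 to C4, with the double bond between C5 and C2. The saturated bridge runs from C8 through a methylene group and a quaternary carbon to C4. That quaternary carbon bears a methyl group and a para-fluorophenyl group, and it is a stereocentre, as are C8 and C4. Any two of the three bridges close a six-membered ring.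

Two single bonds break: C8-C9 and C4-O3. These are the two links of the lactone bridge to the bridgeheads. No bond forms between atoms that were apart in the reactant. Instead, three bonds rise to double bonds, O3-C9, C8-C5 and C2-C4, and C5-C2 drops to a single bond. The bonds of the methylene group and of the quaternary carbon stay as drawn, and these two atoms stand next to C8 and C4 respectively.

The new molecules are carbon dioxide, with C9 at its centre, and a cyclohexadiene with two conjugated double bonds. In that ring, C8 and C4 are trigonal alkene carbons, and the quaternary carbon is the one remaining stereocentre. C8, C5, C2 and C4 each bear one hydrogen on both sides of the arrow.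

Both barriers count from the reactant at its lowest located minimum, at B3LYP-D3(BJ)/def2-SVP, with geometries and harmonic frequencies of that level, as an ideal gas at 298.15 K and 1 atm; in this class one molecule passes through the saddle point. From electronic to Gibbs free energy a barrier adds three changes: zero-point energy, thermal enthalpy, and entropy times minus the temperature. A correction of -2.7 kcal/mol leads from 31.9 kcal/mol in electronic energy to 29.2 kcal/mol in free energy. By itself the entropy term is -0.6 kcal/mol: on one molecule's way to the saddle point, translation and nearly all rotation stay as they were. 59 reactions of the class are counted: their median correction is -3.1 kcal/mol, and four of five run from -3.6 kcal/mol to -2.7 kcal/mol; here it lies at the upper end of that range. For a further reaction of the class: its electronic barrier less 3.1 kcal/mol, margin 0.5 kcal/mol: enough in at least four of five counted reactions. Here: 28.8 kcal/mol with the median correction, 29.2 kcal/mol by the calculation: 0.4 kcal/mol apart, inside the margin. B3LYP-D3(BJ)/def2-SVP puts this step's electronic barrier too low: on the same geometries ωB97M-V/def2-TZVP gives 39.2 kcal/mol.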